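`[Br-:8].C[CH:6](C)[Br:7]`
`[Br-:8].C[C@H:6]([CH3:5])[Br:7]`

Two sets of bonds are open to the same pair of starting structures, `[Br-:8]` and `CC(C)Br`. In the substitution at a secondary carbon, Br8-C6 forms and C6-Br7 breaks, as written in `[Br-:8].C[CH:6](C)[Br:7]>>C[CH:6](C)[Br:8].[Br-:7]`. In the anti elimination, Br8-H5 forms, H5-C5 breaks and C6-Br7 breaks, and C5-C6 rises to a double bond, as written in `[Br-:8].C[C@H:6]([CH3:5])[Br:7]>>[BrH:8].C[CH:6]=[CH2:5].[Br-:7]`. The incoming bromide goes to carbon on one path and to a hydrogen of a methyl group on the other. The bond from C6 to the departing bromine is given up on both.

Three questions are open. What does each transition state look like? How high is each barrier from the common zero? What sets the two saddle points apart?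

Take the substitution path. The product side is drawn with the same two molecules as the reactant side, with the bromine atoms exchanged. How do the two carbon-bromine distances stand at the saddle point? In the optimised structure Br8-C6 at the transition state of the substitution at a secondary carbon path, 2.79 Å, and C6-Br7, 2.79 Å, are about the same.

Now the elimination. Three bonds are in play around H5, C5 and C6. The saddle point located for it has Br8-H5 at 1.79 Å and H5-C5 at 1.36 Å and C6-Br7 at 3.43 Å at the transition state of the anti elimination path.

How far has each bond come? One convention is needed here: by bond order is meant the Wiberg bond order in the IAO basis, by charge the IAO charge, at B3LYP-D3(BJ)/ma-def2-SVP (with p functions on hydrogen). For the substitution, at the transition state of the substitution at a secondary carbon path, C6-Br7 is further along than Br8-C6, and the transition state of the substitution at a secondary carbon path is central. For the elimination, C6-Br7 is further along than Br8-H5 at the transition state of the anti elimination path, and at the transition state of the anti elimination path, H5-C5 is less advanced than C6-Br7. On its place along the path, the transition state of the anti elimination path is late.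

Where does the negative charge sit on the elimination path? The calculation assigns Br7 with a charge of -0.96 e at the transition state of the anti elimination path, next to C5 with a charge of -0.36 e and C6 with a charge of 0.08 e.

Now the energies. On the convention, what follows is electronic energy at ωB97M-V/def2-TZVP on geometries from B3LYP-D3(BJ)/ma-def2-SVP (with p functions on hydrogen) in a conductor-like polarizable continuum model of acetonitrile wherever nothing else is named, with each barrier counted from the separated molecules; the geometries were optimised in that medium too.

What separates the two sides of each reaction? According to the calculation, the reaction energy in electronic energy between the separate, relaxed molecules of the two sides at ωB97M-V/def2-TZVP//B3LYP-D3(BJ)/ma-def2-SVP (with p functions on hydrogen) in a conductor-like polarizable continuum model of acetonitrile on the substitution at a secondary carbon path, 0.0 kcal/mol, is lower than that on the anti elimination path, 23.1 kcal/mol.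

How high are the two barriers? Computed from the common zero, from the anti elimination path to the substitution at a secondary carbon path the barrier in electronic energy above the separated molecules at ωB97M-V/def2-TZVP//B3LYP-D3(BJ)/ma-def2-SVP (with p functions on hydrogen) in a conductor-like polarizable continuum model of acetonitrile goes down by 8.8 kcal/mol, from 28.7 kcal/mol to 19.9 kcal/mol. By these numbers, the substitution at a secondary carbon path is favoured over the anti elimination path, of the paths computed.

Does the gap appear at the level of the geometries as well? There, the barrier in electronic energy above the separated molecules at B3LYP-D3(BJ)/ma-def2-SVP (with p functions on hydrogen) in a conductor-like polarizable continuum model of acetonitrile on the anti elimination path, 22.9 kcal/mol, is higher than that on the substitution at a secondary carbon path, 15.6 kcal/mol.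

The atom that both paths share as the attacking centre is Br8. How much of its charge does it keep at each saddle point? Side by side, the charge on Br8 at the transition state of the anti elimination path, -0.59 e, is more positive than that at the transition state of the substitution at a secondary carbon path, -0.77 e.

Does the charge on Br8 go along with the barrier in this pair?

In this pair the lower barrier in electronic energy above the separated molecules at ωB97M-V/def2-TZVP//B3LYP-D3(BJ)/ma-def2-SVP (with p functions on hydrogen) in a conductor-like polarizable continuum model of acetonitrile goes with the more negative charge on Br8 at the transition state.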